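The bonds to account for in `COC(=O)[C:8]([C:2](C(C)C)=[CH2:9])=[N+:5]=[N-:1]>>COC(=O)[C:8]1=[C:2](C(C)C)[CH2:9][N:1]=[N:5]1` are C9-N1, C2-C8, C9-C2 and N5-N1. The step drawn here, read from left to right, is a 1,5-electrocyclisation of a vinyldiazo compound to a 3H-pyrazole. Of these four, C9-N1 is the one bond that forms, and the reactant and the product are isomers. The atoms concerned make up an open chain of five, C9, C2, C8, N5 and N1, running from a methylene end to the terminal nitrogen of a diazo group. C9 bears two hydrogens and is joined to C2 by a double bond. C2 carries an isopropyl group besides its links to C9 and C8. C8 is the diazo carbon: it bears the methyl ester group, is joined to C2 by a single bond and is joined to N5 by a double bond. N5 carries a formal positive charge, and N1, at the end of the chain, a formal negative charge. The two ends of the chain, C9 and N1, are the atoms that have to meet: C9-N1 forms. C9-C2 drops to a single bond, and C2-C8 rises to a double bond. The carbon-nitrogen bond at C8 is drawn double in the reactant and single in the product, while N5-N1 is drawn as a double bond on both sides of the arrow. The product contains a new five-membered ring of C8, C2, C9, N1 and N5, free of formal charges; C9 is now a ring methylene between C2 and N1, C8 keeps the ester group and C2 the isopropyl group. The geometries come from B3LYP-D3(BJ)/def2-SVP; the barriers, electronic energies in the gas phase, count from the reactant at its lowest located minimum. 30.5 kcal/mol at M06-2X/def2-TZVP, 26.9 kcal/mol at ωB97M-V/def2-TZVP: this step's barrier moves by -3.6 kcal/mol between the two. That move has a median of -3.4 kcal/mol in its class (54 steps computed alike) and runs from -3.8 kcal/mol to -3.0 kcal/mol in eight of ten: this step lies inside that span. A next step of this class computed alike: its barrier at M06-2X/def2-TZVP plus the class's median, give or take 0.4 kcal/mol, is what to expect at ωB97M-V/def2-TZVP: it held in eight of ten or more of these steps. For this step the sum is 27.1 kcal/mol and the barrier at ωB97M-V/def2-TZVP 26.9 kcal/mol: 0.2 kcal/mol apart, within the allowance.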